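`C/[N+:8]([CH2-:10])=[CH:3]/[C:1](C)=O.c1ccc([C:4]#[CH:6])nc1>>C[N:8]1[CH2:10][CH:6]=[C:4](c2ccccn2)[C@H:3]1[C:1](C)=O`

`C/[N+:8]([CH2-:10])=[CH:3]/[C:1](C)=[O:7].CO[C:4]#[CH:6]>>CO[C:4]1=[CH:6][CH2:10][N:8](C)[C@H:3]1[C:1](C)=[O:7]`

The pair shown is made of two reactions of a single class: each time, from left to right as drawn, a 1,3-dipolar cycloaddition of an azomethine ylide to an alkyne.

Both left-hand sides hold the same azomethine ylide. Its N8 bears a methyl group and a formal positive charge, and it is joined by a double bond to C3 and by a single bond to the methylene end C10, which bears a formal negative charge. C3 carries an acetyl group, with C1 as its carbonyl carbon. The second molecule on each left-hand side is a terminal alkyne, with a triple bond between C4 and C6 and a hydrogen on C6.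

Each right-hand side is one neutral molecule containing a five-membered ring of N8, C3, C4, C6 and C10. Two bonds are new, C3-C4 and C10-C6, and they close this ring. No connection between atoms is gone: the triple bond C4-C6 is a double bond on the right, and the double bond that joins N8 to C3 is a single bond there.

The changed group is the substituent on C4. In the 2-pyridyl member, C4 carries a pyridine ring through the ring carbon next to the ring nitrogen. In the methoxy member, C4 carries the oxygen of a methoxy group. On each side of both reactions the group therefore sits directly on an atom whose bonds change, and on the right this atom is a ring neighbour of C3.

Both reaction energies are defined alike: the difference between the separate, relaxed molecules of the two sides, with the left-hand side subtracted; only the level changes; the reaction energies stay electronic and in the gas phase; structures are not part of the comparison: reactants and products are those optimised at B3LYP-D3(BJ)/def2-SVP for both levels; lower means further towards the negative; at 1.0 kcal/mol or less apart, two reaction energies are too close to call.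

At B3LYP-D3(BJ)/def2-SVP the reaction energy of the 2-pyridyl member is -73.5 kcal/mol and that of the methoxy member -76.9 kcal/mol; the two differ by 3.4 kcal/mol, with the methoxy member the lower.

For the reaction energy at ωB97M-V/def2-TZVP the calculation returns -75.2 kcal/mol for the 2-pyridyl member and -79.6 kcal/mol for the methoxy member: a difference of 4.4 kcal/mol, and the methoxy member lies lower.

Run the methoxy member's reaction forwards and the 2-pyridyl member's backwards, on paper: the energy of that exchange is the methoxy member's reaction energy less the 2-pyridyl member's.

The 2-pyridyl member's reaction energy shifts by -1.7 kcal/mol between B3LYP-D3(BJ)/def2-SVP and ωB97M-V/def2-TZVP; the methoxy member's shifts by -2.7 kcal/mol; the difference between the two changes by 1.0 kcal/mol, from -3.4 kcal/mol to -4.4 kcal/mol.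

For 876 counted pairs from 582 reactions of the class, signs aside, the median is 3.6 kcal/mol for a reaction energy's shift and 0.9 kcal/mol for a difference's change, and 2.0 kcal/mol bounds the change in eight pairs out of ten; of 763 pairs with a lower member at B3LYP-D3(BJ)/def2-SVP, that member is still the lower at ωB97M-V/def2-TZVP in 737, the other one in 1, and the call is too close in 25; this pair is one of the pairs counted for the class.

Given a further pair from this class, take the difference at ωB97M-V/def2-TZVP to be its value at B3LYP-D3(BJ)/def2-SVP: within 2.0 kcal/mol of that value eight times out of ten; the ranking is kept in 737 of 763 ranked pairs; for a single reaction energy the median shift is 3.6 kcal/mol: at least twice a difference's 0.9 kcal/mol; whether either level is right in itself, these counts do not say.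

In this pair the difference changes by 1.0 kcal/mol, within the rule's 2.0 kcal/mol; and the methoxy member keeps the lower reaction energy from B3LYP-D3(BJ)/def2-SVP to ωB97M-V/def2-TZVP.

How often such an estimate holds was counted on some computed cases of the class; for further cases it may hold less often.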